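A: The 3-furyl member is `CO[C:4]1=[C:9](c2ccoc2)[C@@H:8]2CC[C@H:6]1[C:5]2=[O:2]`, the formyl member `CO[C:4]1=[C:9](C=O)[C@H:8]2CC[C@@H:6]1[C:5]2=[O:2]`. In each, the carbonyl carbon C5 bridges C6 and C8, and C4 and C9 share a double bond. C4 carries a methoxy group; C9 carries the 3-furyl or the formyl group.

B: What does the drawing say happens?

A: `CO[C:4]1=[C:9](c2ccoc2)[C@@H:8]2CC[C@H:6]1[C:5]2=[O:2]>>CO[C:4]1=[CH:6]CC[CH:8]=[C:9]1c1ccoc1.[C-:5]#[O+:2]` is the 3-furyl case, and the formyl case runs over the same labels. C8-C5 and C6-C5 break, and C5 leaves with O2 as carbon monoxide. C8-C9 rises to a double bond, C4-C6 rises to a double bond, C5-O2 rises to a triple bond, and C9-C4 drops to a single bond.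

B: Where does the variation sit relative to those atoms?

A: On C9. C9 neither gains nor loses a neighbour. It is bonded to C4 and to C8, and C8 gives up its bond to C5. C6 is reached from C9 through C4, the atom with the methoxy group.

B: Then two questions stay open. What does trading the formyl group for the 3-furyl group do to the barrier? And at the transition state, does the trade touch C8-C5, beside the group, or C6-C5, or both?

A: The barrier comes first. What follows is electronic energy at ωB97M-V/def2-TZVP on geometries from B3LYP-D3(BJ)/def2-SVP in the gas phase, with each barrier counted from the reactant at its lowest located minimum, wherever nothing else is named. In the calculation, going from the formyl member to the 3-furyl member raises the barrier in electronic energy above the reactant at its lowest located minimum at ωB97M-V/def2-TZVP//B3LYP-D3(BJ)/def2-SVP in the gas phase by 1.3 kcal/mol, from 36.8 kcal/mol to 38.1 kcal/mol.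

B: Now the transition states, bond by bond. C8-C5 sits beside the group: how far has it come in each member?

A: The charges are IAO charges and the bond orders are of Wiberg's kind, in the IAO basis, at B3LYP-D3(BJ)/def2-SVP. For this bond, the share of its change in bond order that C8-C5 has made at the transition state of the formyl member, 48%, and that at the transition state of the 3-furyl member, 51%, are about the same.

B: And C6-C5, the bond reached through C4?

A: Here the share of its change in bond order that C6-C5 has made at the transition state of the formyl member, 72%, is larger than that at the transition state of the 3-furyl member, 64%. Inside the formyl member, at the transition state of the formyl member, C6-C5 is further along than C8-C5.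

B: Where do these saddle points stand on the path, and where does the step end?

A: As for position, the transition state is central in both members. At the end of the step, the reaction energy in electronic energy between the separate, relaxed molecules of the two sides at ωB97M-V/def2-TZVP//B3LYP-D3(BJ)/def2-SVP in the gas phase for the formyl member, 7.5 kcal/mol, and that for the 3-furyl member, 7.4 kcal/mol, are about the same.

B: What charges sit on C5, C8 and C6?

A: For C5, the charge on C5 at the transition state of the formyl member, 0.21 e, is more positive than that at the transition state of the 3-furyl member, 0.18 e. For C8, the charge on C8 at the transition state of the 3-furyl member, -0.10 e, is more negative than that at the transition state of the formyl member, -0.06 e. At C6 the calculation shows a charge of -0.21 e on C6 at the transition state of the formyl member, beside a charge of -0.19 e on C6 at the transition state of the 3-furyl member.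

B: Does the charge on C8 go along with the barrier here?

A: In this pair the lower barrier in electronic energy above the reactant at its lowest located minimum at ωB97M-V/def2-TZVP//B3LYP-D3(BJ)/def2-SVP in the gas phase goes with the less negative charge on C8 at the transition state.

B: Now the barriers from the geometry calculation.

A: The barrier in electronic energy above the reactant at its lowest located minimum at B3LYP-D3(BJ)/def2-SVP in the gas phase for the formyl member, 35.2 kcal/mol, and that for the 3-furyl member, 35.0 kcal/mol, are about the same.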